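Notes to self on this pair. Start with the drawing, the hydrogen member: `[CH:3]#[N+:2][S-:1].COC[CH:7]=[C:5](C)C>>COC[C@H:7]1[CH:3]=[N:2][S:1][C:5]1(C)C`. C3 is the carbon end of the three-atom chain, N2 sits in the middle and S1 is the other end. In this member C3 carries a hydrogen. On the alkene, C7 carries one hydrogen and the methoxymethyl arm, while C5 carries two methyl groups. C3-C7 forms and S1-C5 forms, so the chain and the alkene join up. The product `COC[C@H]1C=NSC1(C)C` holds a five-membered ring.

Now the one change. The second member puts a difluoromethyl group on C3 in place of that hydrogen: `FC(F)C#[N+][S-]`. That group sits directly on an atom that gains a bond. The alkene stays as it was, and the product becomes `COC[C@H]1C(C(F)F)=NSC1(C)C`.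

The forecaster pictured the alkene as the electron-rich partner and the dipole as the electrophile. It reasoned that the difluoromethyl group would pull electron density out of the carbon-nitrogen-sulfur unit. That pull should lower the lowest unoccupied orbital of the dipole and shrink the frontier gap. The forecaster expected some cost from a group larger than hydrogen near the forming C3-C7 bond. The forecaster judged that the electronic pull would outweigh that cost. It expected the difluoromethyl member to have the lower barrier, and it guessed a size for the gap.

Convention for every energy from here on: the level is ωB97M-V/def2-TZVP//B3LYP-D3(BJ)/def2-SVP in the gas phase and the energies are given in electronic energy, unless something else is named; a barrier is counted from the separated molecules. On the direction of the effect, the blind forecast that the difluoromethyl member would have the lower barrier holds: the barrier in electronic energy above the separated molecules at ωB97M-V/def2-TZVP//B3LYP-D3(BJ)/def2-SVP in the gas phase for the hydrogen member, 8.8 kcal/mol, is higher than that for the difluoromethyl member, 6.6 kcal/mol. The blind forecast of 1.5 kcal/mol for the gap by which the difluoromethyl member would lie below the other, both barriers taken in electronic energy above the separated molecules at ωB97M-V/def2-TZVP//B3LYP-D3(BJ)/def2-SVP in the gas phase, came out 0.7 kcal/mol too small, which counts as a hit. As a plain comparison of the two members, the barrier in electronic energy above the separated molecules at ωB97M-V/def2-TZVP//B3LYP-D3(BJ)/def2-SVP in the gas phase of the difluoromethyl member lies 2.2 kcal/mol below that of the hydrogen member.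

Next, the transition states of both members. A note on terms for that: bond orders are Wiberg bond orders in the IAO basis, at B3LYP-D3(BJ)/def2-SVP. The group stands on C3. The bond to ask about is C3-C7, and then S1-C5, the bond at the other end of the chain. The two members are about the same in the mean share of their change in bond order that the two forming bonds have made, the share of its change in bond order that C3-C7 has made, the share of its change in bond order that S1-C5 has made and the synchronicity, all at the transition state. As for the place of the saddle point along the path, the transition state is early in both members.

Where the path ends is the ring product in each member, and for that end the reaction energy in electronic energy between the separate, relaxed molecules of the two sides at ωB97M-V/def2-TZVP//B3LYP-D3(BJ)/def2-SVP in the gas phase for the hydrogen member, -53.6 kcal/mol, is higher than that for the difluoromethyl member, -62.5 kcal/mol. One last look goes to the level that gave the geometries: the barrier in electronic energy above the separated molecules at B3LYP-D3(BJ)/def2-SVP in the gas phase for the difluoromethyl member, -0.1 kcal/mol, is lower than that for the hydrogen member, 3.4 kcal/mol.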